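`N#C[C:5]1=[C:3](c2ccc(Cl)cc2)[C@H:2]2O[C@@H:7]1[CH:1]=[CH:4]2`

What sits on the atoms that matter here? C3 carries the chlorophenyl group and C5 carries the cyano group, and a double bond joins these two atoms. C3 is bonded to C2, and C5 is bonded to C7. The bridgeheads C2 and C7 each carry one hydrogen and share the bridging oxygen. C1 and C4 carry one hydrogen each and no other group, and C1-C4 is drawn as a double bond. The reaction as drawn is `N#C[C:5]1=[C:3](c2ccc(Cl)cc2)[C@H:2]2O[C@@H:7]1[CH:1]=[CH:4]2>>N#C[c:5]1[c:3](-c2ccc(Cl)cc2)[cH:2]o[cH:7]1.[CH:4]#[CH:1]`.

As drawn, from left to right, this step is a retro-Diels-Alder loss of an alkyne from a 7-oxanorbornadiene to a furan.

Two bonds break: C2-C4 and C7-C1. C1 and C4 leave as `C#C`, and the other ring atoms stay in the furan `N#Cc1cocc1-c1ccc(Cl)cc1`.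

The forecaster reasoned that making a triple bond in a small fragment should push the barrier up. It thought that the oxygen bridge and the growing furan ring should pull the barrier down against the all-carbon analogue. The forecaster judged the gain of the furan ring and the cost of the triple bond to balance, so a central transition state was expected. Substituents one atom removed from the breaking bonds were thought to act only indirectly. The aryl group on C3 should ease the C2 side, so C2-C4 was expected to change before C7-C1. The forecaster concluded that one concerted passage over one saddle should carry the whole change.

On what terms do the numbers come? Unless something else is named, an energy here is an electronic energy at B3LYP-D3(BJ)/def2-SVP in the gas phase, and a barrier is counted from the minimum at the reactant end of the path. The bond orders are of Wiberg's kind, in the IAO basis and the charges are IAO charges.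

When does each of the two bonds reach the midpoint of its change? C2-C4 reaches half of its change at 45% of the stretch of the path in which the bonds change, and C7-C1 reaches half of its change at 47% of that stretch. On the sequence: the blind forecast that C2-C4 would change before C7-C1 along the path stays open: the calculation does not settle it.

What do C2-C4 and C7-C1 show close to the saddle? 49% into the stretch of the path in which the bonds change, the electronic energy at B3LYP-D3(BJ)/def2-SVP in the gas phase stands at 39.6 kcal/mol above the minimum at the reactant end of the path; C2-C4 is 2.15 Å long (bond order 0.43), C7-C1 is 2.09 Å long (0.46).

Where does the transition state lie? The transition state lies at 53% of the stretch of the path in which the bonds change. And which of the two bonds has come further at that point? At the transition state, C2-C4 and C7-C1 are about equally far along. The blind forecast that the transition state would be central does not hold: judged by how far the bond changes have come at the transition state, 61% on average (under 40% early, over 60% late), the transition state is late; the per cent of the stretch says where it lies on the way, which is another measure.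

How high is that saddle? The calculation gives a barrier of 43.5 kcal/mol in electronic energy above the minimum at the reactant end of the path at ωB97M-V/def2-TZVP//B3LYP-D3(BJ)/def2-SVP in the gas phase. Beside it stands a barrier of 40.0 kcal/mol in electronic energy above the minimum at the reactant end of the path at B3LYP-D3(BJ)/def2-SVP in the gas phase. The blind forecast of 36.0 kcal/mol for the barrier in electronic energy above the minimum at the reactant end of the path at B3LYP-D3(BJ)/def2-SVP in the gas phase lies 4.0 kcal/mol under the calculated value.

Is there any second stage to look for between C2 and C4, or between C7 and C1? The blind forecast that the path would run in one stage holds: along the path the bonds change in one stage.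

What remains of C2-C4 and C7-C1 further on? 96% into the stretch of the path in which the bonds change, the electronic energy at B3LYP-D3(BJ)/def2-SVP in the gas phase stands at 25.8 kcal/mol above the minimum at the reactant end of the path; C2-C4 is 2.60 Å long (bond order 0.06), C7-C1 is 2.59 Å long (0.06). At 96% of that stretch the path is not yet at its end: the energy there lies 12.1 kcal/mol above the minimum at the product end of the path. The calculation finds a 13.7 kcal/mol reaction energy in electronic energy between the minima at the two ends of the path at B3LYP-D3(BJ)/def2-SVP in the gas phase.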